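`O=[N+]([O-])c1ccc([CH2:2]/[CH:7]=[CH:1]\[CH:6]=[CH:5]/[CH:8]=[CH2:4])cc1>>O=[N+]([O-])c1ccc(/[CH:2]=[CH:7]/[CH:1]=[CH:6]\[CH:5]=[CH:8]/[CH3:4])cc1`

`CC(C)(C)[CH2:2]/[CH:7]=[CH:1]\[CH:6]=[CH:5]/[CH:8]=[CH2:4]>>CC(C)(C)/[CH:2]=[CH:7]/[CH:1]=[CH:6]\[CH:5]=[CH:8]/[CH3:4]`

Taken from left to right as drawn, the one reaction is a [1,7]-sigmatropic hydrogen shift and so is the other.

One group separates the two reactions: the substituent on C2 is a 4-nitrophenyl ring in the 4-nitrophenyl member and a tert-butyl group in the tert-butyl member. On the left-hand side of each reaction stands an open chain of seven carbons, running C2, C7, C1, C6, C5, C8, C4. C2 is a saturated carbon that carries the group and H2; the double bonds are C7-C1, C6-C5 and C8-C4, and C4 is a terminal methylene end. On the right-hand side stands the same chain with the former H2 on C4, which is a methyl end there, and with its double bonds at C2-C7, C1-C6 and C5-C8. In both members the H2-C4 bond forms and the H2-C2 bond breaks. C2-C7, C1-C6 and C5-C8 each rises to a double bond, and C7-C1, C6-C5 and C8-C4 each drops to a single bond. The group stands directly on C2 on both sides, so it sits on an atom whose bonds change: on the left-hand side on the saturated carbon bearing H2, on the right-hand side on one end of the C2-C7 double bond. Along the chain, C4 lies at the opposite end from the group.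

A reaction energy is, for both members, the difference between the reactant and the product, each at its lowest located minimum, left-hand side subtracted from right-hand side; lower means further towards the negative; at 1.0 kcal/mol or less apart, two reaction energies are too close to call; at neither level is a structure relaxed again: reactants and products stand as optimised at B3LYP-D3(BJ)/def2-SVP; only the level changes; the reaction energies stay electronic and in the gas phase.

For the reaction energy at B3LYP-D3(BJ)/def2-SVP the calculation returns -8.1 kcal/mol for the 4-nitrophenyl member and -2.5 kcal/mol for the tert-butyl member: the 4-nitrophenyl member is lower in reaction energy by 5.6 kcal/mol.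

At ωB97M-V/def2-TZVP the 4-nitrophenyl member shows a reaction energy of -4.6 kcal/mol, the tert-butyl member one of -1.9 kcal/mol, so that the 4-nitrophenyl member lies 2.7 kcal/mol lower.

The tert-butyl member's reaction energy less the 4-nitrophenyl member's equals the energy of an exchange on paper, in which the tert-butyl member's reaction runs forwards and the 4-nitrophenyl member's backwards.

The step from B3LYP-D3(BJ)/def2-SVP to ωB97M-V/def2-TZVP changes the reaction energy of the 4-nitrophenyl member by +3.5 kcal/mol and that of the tert-butyl member by +0.6 kcal/mol; with its sign, the difference is +5.6 kcal/mol before and +2.7 kcal/mol after the change, 2.9 kcal/mol apart.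

In this class, where 164 pairs of 66 reactions are counted, signs aside, the median is 0.7 kcal/mol for a reaction energy's shift and 1.2 kcal/mol for a difference's change, and 2.3 kcal/mol bounds the change in eight pairs out of ten; for the 96 pairs that can be ranked at B3LYP-D3(BJ)/def2-SVP, the ranking at ωB97M-V/def2-TZVP is the same in 80, reversed in none and too close to call in 16; this pair was itself counted.

In the case of one more pair from this class, the difference at B3LYP-D3(BJ)/def2-SVP is kept as the estimate at ωB97M-V/def2-TZVP, with 2.3 kcal/mol either way covering eight cases out of ten; the lower member stays the lower in 80 of 96 pairs that can be ranked; for a single reaction energy the median shift, 0.7 kcal/mol, is not above the 1.2 kcal/mol by which a difference changes; agreement between the two settings is counted; the accuracy of either level is a separate matter.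

In this pair the difference changes by 2.9 kcal/mol, outside the rule's 2.3 kcal/mol; at B3LYP-D3(BJ)/def2-SVP as at ωB97M-V/def2-TZVP, the lower reaction energy belongs to the 4-nitrophenyl member.

How often such an estimate holds was counted on some computed cases of the class; for further cases it may hold less often.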